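The fluoro member: `O=[C:8]=[CH:9]F.FC(F)(F)[CH:3]=[O:4]>>O=[C:8]1[C@@H:9](F)[C@H:3](C(F)(F)F)[O:4]1`. The bromo member: `O=[C:8]=[CH:9]Br.FC(F)(F)[CH:3]=[O:4]>>O=[C:8]1[C@@H:9](Br)[C@H:3](C(F)(F)F)[O:4]1`. Each of the two reactions drawn here, read from left to right, is a [2+2] cycloaddition of a ketene with a carbonyl compound to a beta-lactone.

The single change between the two structures is the halogen on C9: a fluorine atom in the fluoro member, a bromine atom in the bromo member. This group sits directly on a reacting atom, and C8, the other ketene carbon, is its neighbour. In each ketene, C9 carries one hydrogen besides the halogen and is doubly bonded to C8, which is in turn doubly bonded to an oxygen atom that plays no part in the new bonds. The partner is the same in both reactions: trifluoroacetaldehyde, whose carbonyl carbon C3 carries a hydrogen and a trifluoromethyl group and is doubly bonded to O4. Two bonds form in each reaction, C9-C3 and C8-O4. C9-C8 drops to a single bond, and C3-O4 drops to a single bond; no bond breaks as drawn. Each product has a four-membered ring of C8, C9, C3 and O4, with the carbonyl oxygen outside the ring on C8. In this beta-lactone, C9 bears the halogen and a hydrogen, and C3 bears the trifluoromethyl group and a hydrogen.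

No lower barrier is named where the two lie within 1.0 kcal/mol; the numbers compared are barriers at B3LYP-D3(BJ)/def2-SVP in the gas phase; the geometries come from B3LYP-D3(BJ)/def2-SVP for both kinds of energy, the harmonic frequencies from the same level; the two barriers have one kind of zero: the separated molecules; a zero-point-corrected energy holds the electronic energy and the zero-point energy of the harmonic vibrations. In electronic energy the calculation gives 7.3 kcal/mol for the fluoro member and 13.3 kcal/mol for the bromo member; the fluoro member's is the lower by 6.0 kcal/mol. In the zero-point-corrected energy, the fluoro member has a barrier of 9.0 kcal/mol and the bromo member one of 14.7 kcal/mol; the gap is 5.7 kcal/mol, and the lower barrier is the fluoro member's. Between electronic energy and the zero-point-corrected energy the two barriers move by +1.7 kcal/mol (the fluoro member) and +1.4 kcal/mol (the bromo member): the gap (the bromo member's barrier less the fluoro member's) goes from +6.0 kcal/mol to +5.7 kcal/mol and so moves by 0.3 kcal/mol. Over 461 counted pairs, made of 357 reactions of this class, barriers move by 1.6 kcal/mol in the median, gaps by 0.1 kcal/mol, each taken without its sign; in eight of ten pairs the gap moves by 0.3 kcal/mol at most; among the 338 pairs with a called gap in electronic energy the order is the same in the zero-point-corrected energy for 333, the other way round for none and too close to call for 5; the count holds this pair too. If a further pair of this class is in question, what the gap is in electronic energy serves as the estimate in the zero-point-corrected energy, and 0.3 kcal/mol is what eight of ten keep within; a barrier by itself moves by 1.6 kcal/mol in the median, at least twice as far as a gap (0.1 kcal/mol); the 0.3 kcal/mol comes from the spread of the gaps' moves and holds nothing of the error of the harmonic treatment. This pair's own move of the gap, 0.3 kcal/mol, lies within the 0.3 kcal/mol of eight in ten; the pair's order holds: the fluoro member has the lower barrier in electronic energy and in the zero-point-corrected energy.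

How often such an estimate holds was counted on some computed cases of the class; for further cases it may hold less often.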